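Exam question: for the reaction `N[C:2](N)=[CH2:9].C[C:6](=O)[CH:5](C)C>>C[C:6](=O)[CH2:9][C:2](N)(N)[CH:5](C)C`, which bonds change between which labelled atoms, and what correction does the barrier of this step take?

As drawn, `[CH2:9]=[C:2](N)N` carries two amino groups on C2, and its other alkene carbon, C9, is a methylene end; `C[C:6](=O)[CH:5](C)C` is a ketone whose carbonyl carbon C6 bears a methyl group and the oxygen and is bonded to C5, which carries two methyl groups and one hydrogen. A class here gathers steps in which the same bonds change; in this step two carbon-carbon bonds form, a carbon-carbon bond breaks and a carbon-carbon double bond becomes a single bond; its fellow members are steps that start from two molecules, from a public data set, recomputed here. The sorting looks at the changing bonds and at which of them share an atom, at nothing beyond in the molecules; the members hold up to 10 non-hydrogen atoms.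

The step joins the two molecules into one. In the ketone C5-C6 breaks, which parts the carbonyl carbon from the carbon with the two methyl groups. C5 takes C2, the alkene carbon with the amino groups, as its new neighbour: C5-C2 forms. C6 takes the methylene end: C6-C9 forms. C2-C9 drops to a single bond. C2, C9, C6 and C5 are the reacting atoms, and at the saddle point they form a ring of four atoms. The product `C[C:6](=O)[CH2:9][C:2](N)(N)[CH:5](C)C` holds the unit of C2 and C9 between C5 and C6. C2 now bears the two amino groups, C5 and C9, all on single bonds. C9 is a methylene group that links C2 to the carbonyl carbon C6, which bears the oxygen and its methyl group, and C5 bears C2 beside its two methyl groups and its hydrogen.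

In this class two molecules meet at the saddle point; its barriers here are measured from the separated molecules, at B3LYP-D3(BJ)/def2-SVP, on that level's own geometries and harmonic frequencies, each gas ideal at 1 atm, 298.15 K. From electronic to Gibbs free energy a barrier adds three changes: zero-point energy, thermal enthalpy, and entropy times minus the temperature. This step's barrier goes from 45.7 kcal/mol in electronic energy to 59.9 kcal/mol in free energy: by +14.2 kcal/mol. Two molecules become one unit at the saddle point, so free motion turns into vibration: the entropy term alone comes to +14.3 kcal/mol. +13.8 kcal/mol is the median correction over 186 of the class's steps, and +12.2 kcal/mol to +15.2 kcal/mol holds four in five of them; the step told here lies inside that range. A margin of 1.6 kcal/mol around the electronic barrier plus 13.8 kcal/mol took in at least four in five of these steps: keep it for a further step. For this step the sum is 59.5 kcal/mol, the computed barrier 59.9 kcal/mol: a gap of 0.4 kcal/mol, inside the margin. B3LYP-D3(BJ)/def2-SVP puts this step's electronic barrier too low: on the same geometries ωB97M-V/def2-TZVP gives 54.8 kcal/mol.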